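What did the forecaster have to go on? I start there. It saw two drawn molecules, the list of bonds that change, the approach asked about and the method. It saw no energy, no length, no charge. I want the same view before I look at anything else.

Partner A is `CO[c:9]1[cH:6][cH:3]o[cH:8]1`, which bears C3, C6, C8 and C9, and partner B is `[CH2:5]=[CH:2]C(=O)OC`, which bears C2 and C5. The whole step, with labels, is `CO[c:9]1[cH:6][cH:3]o[cH:8]1.COC(=O)[CH:2]=[CH2:5]>>COC(=O)[C@H:2]1[C@H:8]2O[C@H:3]([CH:6]=[C:9]2OC)[CH2:5]1`. I read the ring of partner A as drawn. It has five atoms, one of them oxygen. C3 and C8 are the two carbons next to that oxygen. C9 bears the methoxy group and sits beside C8. C6 sits between C3 and C9. In partner B, C2 bears the ester group and C5 is the methylene end. Two bonds form: C3-C5 forms and C8-C2 forms. C6-C9 rises to a double bond. C5-C2 drops to a single bond. The product is a bridged bicycle with the oxygen as the bridge.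

Now the forecaster's reasoning, kept short. The forecaster reasoned that the methoxy group should push reactivity toward C8. It thought that the ester group should make C5 the natural receiving end of partner B. The best pairing, in the forecaster's view, would join C8 with C5. The forecaster judged that the pairing asked about should therefore cost somewhat more than that ideal. It also expected partner A to pay for giving up the special stability of its ring. The forecaster concluded that the donor group would still help, but that the barrier should stay on the higher side.

On the geometry, the forecaster expected the bond between the two unsubstituted ends, C3 and C5, to be the tighter one at the saddle point. It thought that the bond between C8 and the substituted carbon C2 should be the longer one. The forecaster assumed that the energy released would be small, and it reasoned that the transition state should be central.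

That is the forecast. I turn to the calculation, geometry to begin with. The reacting atoms form a ring of six atoms at the saddle point, in the exo arrangement, with the ester carbonyl group s-cis to the reacting C5-C2 double bond. I ask about one contact at a time. The optimised saddle point has C3-C5 measuring 1.98 Å at the transition state. On this distance, the forecast of 2.15 Å for C3-C5 came out 0.17 Å too long. Next the other contact. Here I find C8-C2 measuring 2.30 Å. The forecast of 2.35 Å for C8-C2 came out 0.05 Å too long, which counts as a hit.

How far have the bonds come? I need a convention for that: charges are IAO charges and bond orders are Wiberg bond orders in the IAO basis, at B3LYP-D3(BJ)/def2-SVP. By that count, C3-C5 has made 54% of its change in bond order at the transition state, and C8-C2 has made 34% of its change in bond order. I also want the mean, and the two forming bonds have made 44% of their change in bond order on average. As for where the saddle point lies along the way, the blind forecast that the transition state would be central holds: the transition state is central.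

Does charge move between the two molecules? In the calculation, partner A has given up 0.18 e of charge at the transition state. I leave the single atoms aside and go on.

Now the energies. A convention comes before any of them: unless something else is named, an energy here is an electronic energy at ωB97M-V/def2-TZVP on geometries from B3LYP-D3(BJ)/def2-SVP in the gas phase, and a barrier is counted from the separated molecules. What does the climb consist of at the level of the geometry? There, the 21.2 kcal/mol of electronic energy to distort partner A, the 12.4 kcal/mol of electronic energy to distort partner B and the electronic interaction energy of -20.1 kcal/mol between them add up to the barrier of 13.5 kcal/mol in electronic energy above the separated molecules at B3LYP-D3(BJ)/def2-SVP in the gas phase. I note where the step ends as well. The calculation finds a reaction energy of -19.6 kcal/mol in electronic energy between the separate, relaxed molecules of the two sides at ωB97M-V/def2-TZVP//B3LYP-D3(BJ)/def2-SVP in the gas phase.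

The remaining question is how high the saddle point stands. The answer is a barrier of 17.4 kcal/mol in electronic energy above the separated molecules at ωB97M-V/def2-TZVP//B3LYP-D3(BJ)/def2-SVP in the gas phase. Against that figure, the blind forecast of 21.0 kcal/mol for the barrier in electronic energy above the separated molecules at ωB97M-V/def2-TZVP//B3LYP-D3(BJ)/def2-SVP in the gas phase came out 3.6 kcal/mol too high.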